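The forecaster pictured a ring of six atoms the moment `CC(C)[CH2:2][C@@H:5](C)[O:9][CH:1]=[O:6]>>CC(C)/[CH:2]=[CH:5]\C.[O:9]=[CH:1][OH:6]` went up on the board.

The step drawn here, read from left to right, is an ester pyrolysis (syn elimination of an acid from a carboxylic or carbonic ester).

Let us read the labels slowly, the way anyone at this board can. H2 sits on C2, and C2 carries the isopropyl group. C5 carries a methyl group and O9. O9 is joined to C1 of the formate group, and O6 is the carbonyl oxygen on that same C1. Walking round from H2 we pass C2, C5, O9, C1 and O6 and arrive back at H2. Comparing the two sides of the arrow, H2-O6 forms, while H2-C2 and C5-O9 break. C2-C5 rises to a double bond, O9-C1 rises to a double bond, and C1-O6 drops to a single bond. The alkene on the right has its isopropyl group and its methyl group on the same side of C2-C5.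

Now we follow the reasoning made from the structures alone. The forecaster pictured O6 reaching over to pluck H2 from C2 as C5-O9 let go. It reasoned that the main cost would lie in stretching a strong carbon-hydrogen bond and a carbon-oxygen bond at once. It argued that the forming oxygen-hydrogen bond and the incipient carbon-carbon pi bond should pay back part of that cost. The forecaster expected the methyl group on C5 to help stabilize a slight positive character on that carbon. The isopropyl group on C2 should be a mild help as well. Having both groups on one side of the new double bond should cost a little extra. The forecaster concluded that all of this would come to one figure for the barrier. For the geometry, the forecaster expected a fairly synchronous passage. It pictured H2 roughly midway between C2 and O6, with a figure for each of the two distances. It also expected C5-O9 to be well on its way to breaking. That balance should make the transition state central.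

Now we turn to the calculation. What follows is electronic energy at ωB97M-V/def2-TZVP on geometries from B3LYP-D3(BJ)/def2-SVP in the gas phase wherever nothing else is named, with each barrier counted from the minimum at the reactant end of the path. For the climb we write on the board a 48.5 kcal/mol barrier in electronic energy above the minimum at the reactant end of the path at ωB97M-V/def2-TZVP//B3LYP-D3(BJ)/def2-SVP in the gas phase. The blind forecast of 45.0 kcal/mol for the barrier in electronic energy above the minimum at the reactant end of the path at ωB97M-V/def2-TZVP//B3LYP-D3(BJ)/def2-SVP in the gas phase was 3.5 kcal/mol too low. Next to it we put an 11.1 kcal/mol reaction energy in electronic energy between the minima at the two ends of the path at ωB97M-V/def2-TZVP//B3LYP-D3(BJ)/def2-SVP in the gas phase.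

Let us go to the geometry, beginning with the carbon that gives up H2. Here we go from H2-C2 at 1.10 Å at the reactant end of the path to H2-C2 at 1.27 Å at the transition state. The forecast of 1.38 Å for H2-C2 was 0.11 Å too long. On the oxygen side of H2 we have H2-O6 at 0.99 Å at the product end of the path, set against H2-O6 at 1.38 Å at the transition state. The forecast of 1.30 Å for H2-O6 was 0.08 Å too short, which counts as a hit. The remaining bond to look at runs from C5-O9 at 1.46 Å at the reactant end of the path to C5-O9 at 2.13 Å at the transition state.

Lengths alone leave us short of a common scale, and for that we need one convention: the bond orders are of Wiberg's kind, in the IAO basis and the charges are IAO charges, at B3LYP-D3(BJ)/def2-SVP. In the carbon frame the calculation has a C2-C5 bond order of 1.33 at the transition state. The formate part carries an O9-C1 bond order of 1.50 and a C1-O6 bond order of 1.45. Around the departing atoms, the bond order of C5-O9 at the transition state, 0.28, is smaller than that of H2-C2, 0.51. The hydrogen in flight we can follow by its charge, setting H2 with a charge of 0.13 e at the reactant end of the path beside H2 with a charge of 0.27 e at the transition state. The ester oxygen we follow the same way, with O9 with a charge of -0.34 e at the reactant end of the path beside O9 with a charge of -0.50 e at the transition state.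

How far has each bond come? H2-O6 has covered 39% of the way to its product bond order, and H2-C2 has covered 48% of the way to its product bond order. C5-O9 has covered 68% of the way to its product bond order, and on average the three forming and breaking bonds stand at 52% of their change in bond order. With C5-O9 running ahead of the hydrogen transfer, the passage is less synchronous than the forecaster expected. The blind forecast that the transition state would be central holds: the saddle point is central.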